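How far along its path does the saddle point of this step lie, `O=[S:7]1(=O)[CH2:6][CH:9]=[C:8](c2cccnc2)[CH2:2]1>>O=[S:7]=O.c1cncc([C:8]([CH:9]=[CH2:6])=[CH2:2])c1`, and does it go with the other steps of its kind?

Let us start with the bonds. C6-S7 breaks and C2-S7 breaks. C6-C9 rises to a double bond, C8-C2 rises to a double bond, and C9-C8 drops to a single bond. Five bonds change, and every one of them already stands in the drawn reactant.

The step drawn here, read from left to right, is a cheletropic loss of sulfur dioxide from a 3-sulfolene to a diene.

Now read the reactant, `O=[S:7]1(=O)[CH2:6][CH:9]=[C:8](c2cccnc2)[CH2:2]1`. It is a five-membered ring of one sulfur atom and four carbon atoms. The sulfur carries two oxygens, each drawn with a double bond, and both stay on it through the step. Go round the ring from the sulfur: S7 is joined to C6, a methylene carbon; C6 is joined to C9, which bears one hydrogen; C9 is joined by the ring's double bond to C8; C8 is joined to C2, another methylene carbon; and C2 is joined back to S7.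

C8 is the substituted atom. It bears a pyridine ring, attached through a ring carbon that stands one carbon away from the ring nitrogen. That pyridine ring carries no other group, and none of its own bonds changes in this step. The two carbons on sulfur therefore have different neighbours: C6 stands next to C9, with its hydrogen, and C2 stands next to C8, with its pyridine ring.

Count the hydrogens as well: two on C6, one on C9, none on C8, two on C2. The count is the same on the right of the arrow, where no hydrogen has moved.

Two molecules stand on that side. One is sulfur dioxide, `O=[S:7]=O`, in which S7 is bonded to its two oxygens alone. The other is the diene `[CH2:6]=[CH:9][C:8](=[CH2:2])c1cccnc1`, whose chain runs C6, C9, C8, C2. C6 and C2 are its two methylene ends, and C8, an inner carbon of the chain, still holds the pyridine ring. Read along that chain, the double bond drawn at C9-C8 on the left has given way to double bonds at C6-C9 and C8-C2 on the right, with C9-C8 between them as a single bond.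

At the saddle point, then, how far have C6-S7 and C2-S7 come, and where does this step stand in its class?

At B3LYP-D3(BJ)/def2-SVP in the gas phase: electronic energies, counted from the minimum at the reactant end of the path; a bond's progress is the share made of its change in Wiberg bond order between the path's two ends.

This step's barrier is 19.5 kcal/mol and its reaction energy +1.3 kcal/mol.

The saddle point has C6-S7 at 2.46 Å (bond order 0.28) and C2-S7 at 2.12 Å (bond order 0.46).

At the saddle point the two breaking bonds have come 52% of their way on the mean; its class, 408 steps computed alike, has a median of 54%, with eight of ten from 50% to 58%: this step lies inside that span.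

These steps split at their median reaction energy, +1.1 kcal/mol: the half with the lower reaction energies has its saddle points at a median of 54%, the other half at 55%: in this class the two halves do not part clearly; this step is of the half with the higher reaction energies.

Its class beside two others computed alike, in the order of their median reaction energies; each gives that median and the median of how far the bonds have come at the saddle points: a 1,3-dipolar cycloaddition of an azomethine ylide to an alkene, 258 steps: -43.0 kcal/mol, 27%; a 1,3-dipolar cycloaddition of a sulfine (a thiocarbonyl oxide) to an alkene, 299 steps: -30.6 kcal/mol, 37%; this step's class, 408 steps: +1.1 kcal/mol, 54%. This step's barrier is better taken from ωB97M-V/def2-TZVP, which on the same geometries gives 33.5 kcal/mol. For steps of this kind ωB97M-V/def2-TZVP puts the reaction energy about 13 kcal/mol higher than B3LYP-D3(BJ)/def2-SVP does, which would make it about +14 kcal/mol for this step. At ωB97M-V/def2-TZVP the median reaction energy for this step's class would be about +14 kcal/mol in place of +1.1 kcal/mol. At ωB97M-V/def2-TZVP the median reaction energy for the 1,3-dipolar cycloaddition of an azomethine ylide to an alkene would be about -52 kcal/mol in place of -43.0 kcal/mol. At ωB97M-V/def2-TZVP the median reaction energy for the 1,3-dipolar cycloaddition of a sulfine to an alkene would be about -27 kcal/mol in place of -30.6 kcal/mol.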